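Two bonds have to be made in `CS(=O)(=O)/[CH:6]=[CH:5]/[CH:8]=[CH2:4].c1coc(C[CH:2]=[O:3])c1>>CS(=O)(=O)[C@H:6]1[CH:5]=[CH:8][CH2:4][O:3][C@H:2]1Cc1ccco1`, and you can name them straight away: C6-C2 and C4-O3. Now look at what happens to the others. C2-O3 drops to a single bond, C6-C5 drops to a single bond, C8-C4 drops to a single bond, and C5-C8 rises to a double bond. The methylsulfonyl group stays on C6, and the furan ring stays on its methylene link to C2. Walk around the product and you pass C6, C5, C8, C4, O3 and C2, a six-membered ring with its double bond between C5 and C8.

The step drawn here, read from left to right, is a hetero-Diels-Alder reaction of a diene with a heterodienophile.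

Where does the calculation stand? The saddle point and the minima on both sides were optimised at B3LYP-D3(BJ)/def2-SVP, and every other level you meet today is a single point on those geometries. At that saddle point the reacting atoms form a ring of six atoms, and the shape is endo. Two questions are open. How high is the barrier of this one saddle point? And how far does that number differ from level to level?

Begin with the geometry's own level. Unless something else is named, an energy here is an electronic energy at B3LYP-D3(BJ)/def2-SVP in the gas phase and a barrier is counted from the separated molecules. The calculation gives a barrier of 13.0 kcal/mol in electronic energy above the separated molecules at B3LYP-D3(BJ)/def2-SVP in the gas phase. For the whole step you get a reaction energy of -33.1 kcal/mol in electronic energy between the separate, relaxed molecules of the two sides at B3LYP-D3(BJ)/def2-SVP in the gas phase.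

Now strip off the dispersion term, and what remains is B3LYP/def2-SVP. What do you find there? You find a barrier of 26.9 kcal/mol in electronic energy above the separated molecules at B3LYP/def2-SVP//B3LYP-D3(BJ)/def2-SVP in the gas phase. The whole step comes to a reaction energy of -22.6 kcal/mol in electronic energy between the separate, relaxed molecules of the two sides at B3LYP/def2-SVP//B3LYP-D3(BJ)/def2-SVP in the gas phase. At B3LYP-D3(BJ)/def2-SVP, in electronic energy, the D3(BJ) dispersion term lowers the barrier, counted from the separated molecules, by 13.9 kcal/mol.

Next, put the dispersion term back and change the basis set alone. This single point delivers a barrier of 20.2 kcal/mol in electronic energy above the separated molecules at B3LYP-D3(BJ)/def2-TZVP//B3LYP-D3(BJ)/def2-SVP in the gas phase. Beside it stands a reaction energy of -22.9 kcal/mol in electronic energy between the separate, relaxed molecules of the two sides at B3LYP-D3(BJ)/def2-TZVP//B3LYP-D3(BJ)/def2-SVP in the gas phase. Set against B3LYP-D3(BJ)/def2-SVP, B3LYP-D3(BJ)/def2-TZVP//B3LYP-D3(BJ)/def2-SVP raises the barrier, counted from the separated molecules, by 7.2 kcal/mol; both barriers are in electronic energy in the gas phase.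

On to another functional, with a basis set of its own. Here you have a barrier of 16.7 kcal/mol in electronic energy above the separated molecules at M06-2X/6-31G(d)//B3LYP-D3(BJ)/def2-SVP in the gas phase. The step itself comes out as a reaction energy of -36.8 kcal/mol in electronic energy between the separate, relaxed molecules of the two sides at M06-2X/6-31G(d)//B3LYP-D3(BJ)/def2-SVP in the gas phase. Set against B3LYP-D3(BJ)/def2-SVP, M06-2X/6-31G(d)//B3LYP-D3(BJ)/def2-SVP raises the barrier, counted from the separated molecules, by 3.7 kcal/mol; both barriers are in electronic energy in the gas phase.

Finally, take one more functional, with two basis sets, one after the other. The calculation offers a barrier of 21.2 kcal/mol in electronic energy above the separated molecules at ωB97X-D/6-311+G(d,p)//B3LYP-D3(BJ)/def2-SVP in the gas phase. With it goes a reaction energy of -31.3 kcal/mol in electronic energy between the separate, relaxed molecules of the two sides at ωB97X-D/6-311+G(d,p)//B3LYP-D3(BJ)/def2-SVP in the gas phase. Set against B3LYP-D3(BJ)/def2-SVP, ωB97X-D/6-311+G(d,p)//B3LYP-D3(BJ)/def2-SVP raises the barrier, counted from the separated molecules, by 8.2 kcal/mol; both barriers are in electronic energy in the gas phase. And the second basis set? It brings a barrier of 23.8 kcal/mol in electronic energy above the separated molecules at ωB97X-D/def2-TZVP//B3LYP-D3(BJ)/def2-SVP in the gas phase. For the whole step you now have a reaction energy of -28.3 kcal/mol in electronic energy between the separate, relaxed molecules of the two sides at ωB97X-D/def2-TZVP//B3LYP-D3(BJ)/def2-SVP in the gas phase. Set against B3LYP-D3(BJ)/def2-SVP, ωB97X-D/def2-TZVP//B3LYP-D3(BJ)/def2-SVP raises the barrier, counted from the separated molecules, by 10.8 kcal/mol; both barriers are in electronic energy in the gas phase.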